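I start with the groups on the drawing `O=C[C:3]1=[C:4](Cl)[CH2:9][O:7][C:2](=O)[CH2:1]1>>O=C[C:3]([C:4](Cl)=[CH2:9])=[CH2:1].O=[C:2]=[O:7]`. C3 carries the aldehyde group. C4 carries the chlorine. C3 and C4 share the ring double bond. C2 is the ester carbonyl carbon, joined to C1 and O7. C9 is a methylene between C4 and O7. C1 is a methylene between C2 and C3. The ring of the reactant has six atoms. Now the changes. C1-C2 and C9-O7 break. C1-C3 rises to a double bond. C4-C9 rises to a double bond. O7-C2 rises to a double bond. C3-C4 drops to a single bond. The step drawn here, read from left to right, is a retro-hetero-Diels-Alder loss of carbon dioxide from a 3,6-dihydro-2-pyranone to a diene.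

What would the structures promise? The forecaster reasoned that the second carbon-oxygen double bond of the departing carbon dioxide would outweigh the ester single bond it replaces. It reasoned that the new conjugated diene would gain further from the aldehyde on C3 and the chlorine on C4. The forecaster thought that breaking two strong sigma bonds at once would be costly. It expected the step to run downhill in electronic energy. The forecaster argued that a departing fragment already partly formed in the ring would ease the barrier. It expected the aldehyde and the chlorine to spread the developing diene character.

Now I need an energy. What follows is electronic energy at ωB97M-V/def2-TZVP on geometries from B3LYP-D3(BJ)/def2-SVP in the gas phase wherever nothing else is named, with each barrier counted from the reactant at its lowest located minimum. I commit to the climb. The saddle point stands at a barrier in electronic energy above the reactant at its lowest located minimum at ωB97M-V/def2-TZVP//B3LYP-D3(BJ)/def2-SVP in the gas phase that comes to 53.1 kcal/mol. The blind forecast of 39.0 kcal/mol for the barrier in electronic energy above the reactant at its lowest located minimum at ωB97M-V/def2-TZVP//B3LYP-D3(BJ)/def2-SVP in the gas phase lies 14.1 kcal/mol under the calculated value.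

Next I ask where the count starts. The minimum at the reactant end of the path is a starting point of its own. Here I read a barrier in electronic energy above the minimum at the reactant end of the path at ωB97M-V/def2-TZVP//B3LYP-D3(BJ)/def2-SVP in the gas phase that comes to 53.1 kcal/mol.

Now I keep the structures and change the method. Keeping the structures of the saddle point and of the minima on both sides as B3LYP-D3(BJ)/def2-SVP gave them, the barrier in electronic energy above the reactant at its lowest located minimum in the gas phase is 47.2 kcal/mol at B3LYP-D3(BJ)/def2-SVP, 53.0 kcal/mol at PBE0-D3(BJ)/def2-SVP, 51.1 kcal/mol at ωB97X-D/6-311+G(d,p), 52.4 kcal/mol at ωB97X-D/def2-TZVP and 53.1 kcal/mol at ωB97M-V/def2-TZVP. I hold each of the others against the method of the geometry. Taking them in turn, set against B3LYP-D3(BJ)/def2-SVP, PBE0-D3(BJ)/def2-SVP//B3LYP-D3(BJ)/def2-SVP raises the barrier, counted from the reactant at its lowest located minimum, by 5.7 kcal/mol, both in electronic energy in the gas phase. Then, set against B3LYP-D3(BJ)/def2-SVP, ωB97X-D/6-311+G(d,p)//B3LYP-D3(BJ)/def2-SVP raises the barrier, counted from the reactant at its lowest located minimum, by 3.9 kcal/mol, both in electronic energy in the gas phase. Next, set against B3LYP-D3(BJ)/def2-SVP, ωB97X-D/def2-TZVP//B3LYP-D3(BJ)/def2-SVP raises the barrier, counted from the reactant at its lowest located minimum, by 5.1 kcal/mol, both in electronic energy in the gas phase.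

The surroundings come last. I take the two continuum treatments of one solvent, then those of the other. Going from the gas phase to a conductor-like polarizable continuum model of toluene at B3LYP-D3(BJ)/def2-SVP, in electronic energy, moves the barrier, counted from the reactant at its lowest located minimum, by 0.5 kcal/mol, which counts as about the same. Then, going from the gas phase to the SMD (solvation model based on density) continuum model of toluene at B3LYP-D3(BJ)/def2-SVP, in electronic energy, moves the barrier, counted from the reactant at its lowest located minimum, by 0.1 kcal/mol, which counts as about the same. Moving to the other solvent, going from the gas phase to a conductor-like polarizable continuum model of acetonitrile at B3LYP-D3(BJ)/def2-SVP, in electronic energy, lowers the barrier, counted from the reactant at its lowest located minimum, by 1.1 kcal/mol. Finally, going from the gas phase to the SMD (solvation model based on density) continuum model of acetonitrile at B3LYP-D3(BJ)/def2-SVP, in electronic energy, moves the barrier, counted from the reactant at its lowest located minimum, by 1.0 kcal/mol, which counts as about the same.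

Where does the step lead? I begin with a reaction energy in electronic energy between the minima at the two ends of the path at B3LYP-D3(BJ)/def2-SVP in the gas phase that comes to 2.4 kcal/mol. Beside it stands a reaction energy in electronic energy between the minima at the two ends of the path at ωB97M-V/def2-TZVP//B3LYP-D3(BJ)/def2-SVP in the gas phase that comes to 1.4 kcal/mol. The products, each on its own, give a reaction energy in electronic energy between the separate, relaxed molecules of the two sides at ωB97M-V/def2-TZVP//B3LYP-D3(BJ)/def2-SVP in the gas phase that comes to 1.7 kcal/mol. The blind forecast of -12.0 kcal/mol for the reaction energy in electronic energy between the separate, relaxed molecules of the two sides at ωB97M-V/def2-TZVP//B3LYP-D3(BJ)/def2-SVP in the gas phase lies 13.7 kcal/mol under the calculated value.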